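What does it cost to join the methylene end of this chain to the carbon that bears the phenyl ring? The step as drawn is `CC(C)[C:8](=[CH2:3])[N-:5][N+:1]#[C:9]c1ccccc1>>CC(C)[C:8]1=[N:5][N:1]=[C:9](c2ccccc2)[CH2:3]1`. The step drawn here, read from left to right, is a 1,5-electrocyclisation of an N-vinyl nitrile imine.

Read the left side along the chain. C3 is the methylene end, double-bonded to C8, and C8 also carries an isopropyl group and N5. N5 holds the formal negative charge and is joined to N1, which holds the formal positive charge and is triple-bonded to C9, and C9 carries the phenyl ring. The right side is a five-membered ring with its two nitrogens next to each other.

One bond is drawn as new: C9-C3 forms. C8-C3 drops to a single bond and N5-C8 rises to a double bond. C9-N1 is drawn triple on the left and double on the right. Two questions are open. How far has the new bond come at the top of the climb, and how have its neighbours moved by then? And does charge build up at either end of the new bond on the way there?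

The saddle point has a C9-C3 distance of 2.39 Å at the transition state, and the finished ring has a C9-C3 distance of 1.51 Å at the product end of the path. Here the bond orders are of Wiberg's kind, in the IAO basis and the charges are IAO charges, at B3LYP-D3(BJ)/def2-SVP. At the saddle point the new link shows C9-C3 with a bond order of 0.32 at the transition state. C9-C3 stands at 27% of its change in bond order. Along the chain the calculation has N5-C8 with a bond order of 1.31, C8-C3 with a bond order of 1.54 and C9-N1 with a bond order of 1.97. Between the two nitrogens stands N5-N1 with a bond order of 1.36. The transition state is early, and the path runs in one stage.

Now the two ends of the new bond. C9 shows a charge of 0.05 e on C9 at the reactant end of the path and then a charge of 0.05 e on C9 at the transition state. C3 shows a charge of -0.39 e on C3 at the reactant end of the path and then a charge of -0.38 e on C3 at the transition state.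

That leaves the opening question, the cost. Note that what follows is free energy (low modes after Grimme, 1 M) at PBE0-D3(BJ)/def2-TZVP on geometries from B3LYP-D3(BJ)/def2-SVP in the gas phase wherever nothing else is named, with each barrier counted from the reactant at its lowest located minimum. The climb comes out as a barrier of 16.0 kcal/mol in free energy (low modes after Grimme, 1 M) above the reactant at its lowest located minimum at PBE0-D3(BJ)/def2-TZVP//B3LYP-D3(BJ)/def2-SVP in the gas phase. Where does the step end? The ring closure comes with a -43.1 kcal/mol reaction energy in free energy (low modes after Grimme, 1 M) between the separate, relaxed molecules of the two sides at PBE0-D3(BJ)/def2-TZVP//B3LYP-D3(BJ)/def2-SVP in the gas phase.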